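`C[C@H:9]1[CH:8]=[C:6](C=O)[CH2:7][C:4]1=[O:2]`

The question is what replacing the formyl group on C6 by a 4-fluorophenyl group does to the barrier for loss of carbon monoxide from this cyclopentenone, and to its transition state.

In the formyl member `C[C@H:9]1[CH:8]=[C:6](C=O)[CH2:7][C:4]1=[O:2]` and the 4-fluorophenyl member `C[C@@H:9]1[CH:8]=[C:6](c2ccc(F)cc2)[CH2:7][C:4]1=[O:2]`, the carbonyl carbon C4 sits in a five-membered ring between C9, which bears the methyl group, and C7, a methylene carbon. The ring double bond joins C8 and C6, and C6 carries the group that varies. In the reaction C9-C4 and C7-C4 break and carbon monoxide leaves. C9-C8 rises to a double bond, C6-C7 rises to a double bond, C4-O2 rises to a triple bond, and C8-C6 drops to a single bond. The organic product is a diene. The varied group stands on no atom that loses a bond: C6 is next to C7, which loses its bond to C4.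

From these structures the forecaster reasoned that a group on C6 able to accept the pi density developing over C9, C8, C6 and C7 would stabilise the transition state. It expected the formyl group to extend its conjugation over the emerging diene. The forecaster thought the 4-fluorophenyl group would twist partly out of plane and would recover less of that conjugation. The forecaster expected the formyl member to have the lower barrier, and it guessed how wide the gap would be.

Unless something else is named, an energy here is an electronic energy at ωB97M-V/def2-TZVP on geometries from B3LYP-D3(BJ)/def2-SVP in the gas phase, and a barrier is counted from the reactant at its lowest located minimum. The blind forecast that the formyl member would have the lower barrier holds: the barrier in electronic energy above the reactant at its lowest located minimum at ωB97M-V/def2-TZVP//B3LYP-D3(BJ)/def2-SVP in the gas phase for the formyl member, 52.9 kcal/mol, is lower than that for the 4-fluorophenyl member, 55.1 kcal/mol. As for the width of the gap, the blind forecast of 1.5 kcal/mol for the gap by which the formyl member would lie below the other, both barriers taken in electronic energy above the reactant at its lowest located minimum at ωB97M-V/def2-TZVP//B3LYP-D3(BJ)/def2-SVP in the gas phase, came out 0.7 kcal/mol too small, which counts as a hit. Going from the formyl member to the other, the barrier in electronic energy above the reactant at its lowest located minimum at ωB97M-V/def2-TZVP//B3LYP-D3(BJ)/def2-SVP in the gas phase of the 4-fluorophenyl member lies 2.2 kcal/mol above that of the formyl member. Beside these stands a second pair of barriers: the barrier in electronic energy above the reactant at its lowest located minimum at B3LYP-D3(BJ)/def2-SVP in the gas phase for the formyl member, 49.6 kcal/mol, is lower than that for the 4-fluorophenyl member, 53.1 kcal/mol.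

Now the transition states, one bond at a time. By bond order is meant the Wiberg bond order in the IAO basis, by charge the IAO charge, at B3LYP-D3(BJ)/def2-SVP. What length does C7-C4 have, next to the carbon that carries the group? C7-C4 at the transition state of the 4-fluorophenyl member, 2.05 Å, is longer than that bond at the transition state of the formyl member, 1.93 Å. And C9-C4, on the side of the methyl group? C9-C4 at the transition state of the 4-fluorophenyl member, 2.18 Å, is shorter than that bond at the transition state of the formyl member, 2.36 Å.

Each member can then be read on its own. C7-C4 at the transition state of the formyl member, 1.93 Å, is shorter than C9-C4, 2.36 Å, and C9-C4 is further along than C7-C4 at the transition state of the formyl member. The 4-fluorophenyl member has its own pair: C7-C4 at the transition state of the 4-fluorophenyl member, 2.05 Å, is shorter than C9-C4, 2.18 Å. Along the path, the transition state is central in both members.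

Turning to the charges on the ring atoms, the charge on C7 at the transition state of the formyl member, -0.25 e, is more positive than that at the transition state of the 4-fluorophenyl member, -0.28 e. The two members are about the same in the charge on C9 and the charge on C4, all at the transition state. At the end of the step, with the diene and carbon monoxide apart, the reaction energy in electronic energy between the separate, relaxed molecules of the two sides at ωB97M-V/def2-TZVP//B3LYP-D3(BJ)/def2-SVP in the gas phase for the formyl member, 24.5 kcal/mol, and that for the 4-fluorophenyl member, 24.8 kcal/mol, are about the same.

Which distance at the transition state goes along with the lower barrier in this pair?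

In this pair the lower barrier in electronic energy above the reactant at its lowest located minimum at ωB97M-V/def2-TZVP//B3LYP-D3(BJ)/def2-SVP in the gas phase goes with the longer C9-C4 distance at the transition state.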